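Start with what is drawn. The diene `[CH:3]1=[CH:4]C[CH:9]=[CH:6]1` is a five-membered carbocycle: C4, C3, C6 and C9 carry the two double bonds, and one methylene carbon ties C4 to C9. The other partner, `[CH2:8]=[CH:2][N+](=O)[O-]`, is a two-carbon alkene. C2 bears the nitro group, C8 is a plain methylene end. The whole step is `C1[CH:4]=[CH:3][CH:6]=[CH:9]1.O=[N+]([O-])[CH:2]=[CH2:8]>>O=[N+]([O-])[C@H:2]1[C@@H:9]2C[C@@H:4]([CH:3]=[CH:6]2)[CH2:8]1`. Two bonds form, C4-C8 and C9-C2. C3-C6 rises to a double bond. C4-C3 drops to a single bond, C6-C9 drops to a single bond, and C8-C2 drops to a single bond. At the saddle point the reacting atoms make a ring of six, and the path treated is the endo one. The product `O=[N+]([O-])[C@@H:2]1[CH2:8][C@@H:4]2[CH:3]=[CH:6][C@H:9]1C2` is bicyclic, with the nitro group still on C2.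

What would one guess from that alone? The forecaster reasoned that a diene tied into a ring should pay no conformational price to reach the reactive shape. It reasoned that the nitro group should pull down the empty orbital of the alkene, so the climb should be low for a cycloaddition. For the energy released, the forecaster argued that trading two pi bonds for two sigma bonds should make the step strongly downhill. It thought that the bicyclic frame and the lost conjugation of the nitro group would take some of that back.

Now the convention for the energies: barriers are counted from the separated molecules; unless something else is named they are given in electronic energy, in the gas phase, at ωB97M-V/def2-TZVP//B3LYP-D3(BJ)/def2-SVP. For this saddle point the calculation gives a 10.0 kcal/mol barrier in electronic energy above the separated molecules at ωB97M-V/def2-TZVP//B3LYP-D3(BJ)/def2-SVP in the gas phase. On the height of the climb: the blind forecast of 12.0 kcal/mol for the barrier in electronic energy above the separated molecules at ωB97M-V/def2-TZVP//B3LYP-D3(BJ)/def2-SVP in the gas phase came out 2.0 kcal/mol too high, which counts as a hit. The other side of the profile is a reaction energy in electronic energy between the separate, relaxed molecules of the two sides at ωB97M-V/def2-TZVP//B3LYP-D3(BJ)/def2-SVP in the gas phase that comes to -33.9 kcal/mol. The blind forecast of -32.0 kcal/mol for the reaction energy in electronic energy between the separate, relaxed molecules of the two sides at ωB97M-V/def2-TZVP//B3LYP-D3(BJ)/def2-SVP in the gas phase came out 1.9 kcal/mol too high, which counts as a hit.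

Next question for my own bookkeeping: from where is the count started? The two partners form a complex on the way in, and starting there the same saddle point shows a 14.9 kcal/mol barrier in electronic energy above the complex of the two partners at ωB97M-V/def2-TZVP//B3LYP-D3(BJ)/def2-SVP in the gas phase. At the geometry's own level, counted from the complex of the two partners the barrier in electronic energy at B3LYP-D3(BJ)/def2-SVP in the gas phase is 6.8 kcal/mol higher than counted from the separated molecules. The depth of the complex is no sharp number here: in a double-zeta basis close partners borrow each other's basis functions, and that lowers both the complex and the transition state by a few kcal/mol against the separated molecules.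

Then the method, with geometries frozen: keeping the structures of the saddle point and of the minima on both sides as B3LYP-D3(BJ)/def2-SVP gave them, the barrier in electronic energy above the separated molecules in the gas phase is 4.1 kcal/mol at B3LYP-D3(BJ)/def2-SVP, 8.0 kcal/mol at B3LYP-D3(BJ)/def2-TZVP, 11.7 kcal/mol at ωB97X-D/def2-TZVP and 10.0 kcal/mol at ωB97M-V/def2-TZVP. Written as shifts, in electronic energy in the gas phase, the change from B3LYP-D3(BJ)/def2-SVP to B3LYP-D3(BJ)/def2-TZVP//B3LYP-D3(BJ)/def2-SVP raises the barrier, counted from the separated molecules, by 3.9 kcal/mol. Likewise, in electronic energy in the gas phase, the change from B3LYP-D3(BJ)/def2-SVP to ωB97X-D/def2-TZVP//B3LYP-D3(BJ)/def2-SVP raises the barrier, counted from the separated molecules, by 7.6 kcal/mol.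

Last, the medium. For the polar case, going from the gas phase to the SMD (solvation model based on density) continuum model of acetonitrile at B3LYP-D3(BJ)/def2-SVP, in electronic energy, moves the barrier, counted from the separated molecules, by 0.3 kcal/mol, which counts as about the same. For the nonpolar case, going from the gas phase to the SMD (solvation model based on density) continuum model of toluene at B3LYP-D3(BJ)/def2-SVP, in electronic energy, moves the barrier, counted from the separated molecules, by 0.4 kcal/mol, which counts as about the same.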